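The nitro member: `C/[N:2]=[CH:3]/[C:6]([N+](=O)[O-])=[CH:9]\[O:4][C:5](C)=O>>C[N:2](/[CH:3]=[C:6](/[N+](=O)[O-])[CH:9]=[O:4])[C:5](C)=O`. The isobutyl member: `CC(C)C[C:6](/[CH:3]=[N:2]/C)=[CH:9]/[O:4][C:5](C)=O>>CC(C)C/[C:6](=[CH:3]/[N:2](C)[C:5](C)=O)[CH:9]=[O:4]`.

Read from left to right, both reactions drawn here are of one class: each is a 1,5-shift of an acyl group from oxygen to nitrogen.

Both reactants share one open-chain skeleton. N2 bears a methyl group and is double-bonded to C3; a single bond joins C3 to C6; C6 is double-bonded to C9; and C9 carries O4. On O4 stands an acetyl group, attached through its carbonyl carbon C5. Each reactant is thus an imine and an enol acetate in one molecule. The bond changes are the same in both reactions: N2-C5 forms and O4-C5 breaks, which transfers the acetyl group from O4 to N2. In the same step, N2-C3 drops to a single bond, C3-C6 rises to a double bond, C6-C9 drops to a single bond and C9-O4 rises to a double bond. The one group that differs stands on C6: a nitro group in the nitro member and an isobutyl group in the isobutyl member. C6 is bonded to neither N2, O4 nor C5; it lies next to C3 and C9, the atoms bonded to N2 and O4. Each product is an enamide and an aldehyde in one molecule, with N2 carrying the methyl and acetyl groups and C9 as the aldehyde carbon.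

Two barriers that lie 1.0 kcal/mol or less apart count as too close to call; the barriers are given at B3LYP-D3(BJ)/def2-SVP, in the gas phase, all of them; no structure is optimised anew for the other kind of energy: geometries and harmonic frequencies are those of B3LYP-D3(BJ)/def2-SVP; both members' barriers are counted from the reactant at its lowest located minimum; the free energies are for 298.15 K, each molecule taken as an ideal gas at 1 atm.

In electronic energy the barrier is 5.0 kcal/mol for the nitro member and 13.4 kcal/mol for the isobutyl member; the gap is 8.4 kcal/mol, and the lower barrier is the nitro member's.

The nitro member's barrier stands at 6.4 kcal/mol and the isobutyl member's at 15.8 kcal/mol in free energy; between the two lies a gap of 9.4 kcal/mol, the nitro member being the lower.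

The change from electronic energy to free energy moves the nitro member's barrier by +1.4 kcal/mol and the isobutyl member's by +2.4 kcal/mol; the gap between the two, counted as the isobutyl member's barrier less the nitro member's, changes from +8.4 kcal/mol to +9.4 kcal/mol, by 1.0 kcal/mol.

Over 171 counted pairs, made of 150 reactions of this class, by size, the median move is 2.2 kcal/mol for a barrier and 0.4 kcal/mol for a gap, and eight gaps of ten move by 1.0 kcal/mol or less; among the 103 pairs with a called gap in electronic energy the order is the same in free energy for 92, the other way round for none and too close to call for 11; this pair is one of those counted.

Turning to a further pair of the class, the gap in free energy is usually found within 1.0 kcal/mol of the gap in electronic energy; a barrier by itself moves by 2.2 kcal/mol in the median, at least twice as far as a gap (0.4 kcal/mol); these numbers leave aside how near the harmonic treatment comes to the truth.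

With 1.0 kcal/mol, the move of this pair's gap lies within the allowance of 1.0 kcal/mol; the nitro member has the lower barrier in electronic energy and in free energy alike: the order holds.

How often such an estimate holds was counted on some computed cases of the class; for further cases it may hold less often.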